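Let us start with what the forecaster could see, and what it could see nothing of. It had the two drawn structures, the list of bonds that change, and the question. It had no geometry, no energy and no bond order from any calculation.

On the board we have the reactant `O=C[N:1]1C[C@@H:5]1[CH3:2]` and the product `O=C[N+:1]1([CH3:2])C[CH-:5]1`. The reactant is a three-membered ring of one nitrogen and two carbons. N1 carries a formyl group, and the ring carbon C5 carries the methyl carbon C2. In the product the methyl group sits on N1, which is drawn with a formal positive charge, and C5 is drawn with a formal negative charge. C2-C5 breaks and C2-N1 forms. The reacting atoms C2, C5 and N1 make a ring of three atoms at the transition state.

Now the forecast. The forecaster pictured the methyl carbon passing over the ring edge with its bonding electron pair, but was mistaken about that pair, which formally stays on C5 while the lone pair of N1 makes the new bond. It reasoned that a neutral molecule would become a charge-separated one with nothing around it to steady the charges. The forecaster thought that the negative carbon would have no conjugating neighbour, and that the positive nitrogen next to it could help only by being close. In the forecaster's view the formyl group would make the nitrogen a poorer receiver of the methyl group and a poorer bearer of positive charge. The forecaster argued that a plain methyl group should migrate poorly, since it would have no means of steadying the bridging carbon. From all this it expected a very high barrier. It also expected a late transition state that would look like the product. The forecaster guessed that the breaking bond would be well stretched there, while the forming bond should already be noticeably shorter than the breaking one.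

We turn to the calculation, and we take geometry before energy. At the saddle point the calculation gives lengths of 1.82 Å for C2-N1 and 2.01 Å for C2-C5 at the transition state. For reference, it gives a C2-C5 distance of 1.51 Å at the reactant end of the path, and on the other side a C2-N1 distance of 1.47 Å at the product end of the path.

How far have the bonds changed at that point? A word on definitions before we go on: charges are IAO charges and bond orders are Wiberg bond orders in the IAO basis, at B3LYP-D3(BJ)/def2-SVP. The calculation finds C2-N1 with a bond order of 0.52 at the transition state and C2-C5 with a bond order of 0.46. The ring edge under the migrating carbon takes part as well, and the calculation gives C5-N1 with a bond order of 0.59. Expressed as progress, C2-N1 has covered 53% of the way to its product bond order, and C2-C5 has covered 56% of the way to its product bond order. On the relation between the two, C2-C5 and C2-N1 are about equally far along at the transition state. The calculation also gives a synchronicity of 0.97 at the transition state, and the path runs in one stage.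

Where does the charge go? For the ring carbon the calculation gives C5 with a charge of 0.00 e at the reactant end of the path and then C5 with a charge of -0.25 e at the transition state. For the nitrogen it gives N1 with a charge of -0.19 e.

Now we need energies, and with them a convention: the level is ωB97M-V/def2-TZVP//B3LYP-D3(BJ)/def2-SVP in the gas phase and the energies are given in electronic energy, unless something else is named; a barrier is counted from the minimum at the reactant end of the path. For the methyl shift the calculation gives a barrier of 110.0 kcal/mol in electronic energy above the minimum at the reactant end of the path at ωB97M-V/def2-TZVP//B3LYP-D3(BJ)/def2-SVP in the gas phase. For the whole step it gives a reaction energy of 63.1 kcal/mol in electronic energy between the minima at the two ends of the path at ωB97M-V/def2-TZVP//B3LYP-D3(BJ)/def2-SVP in the gas phase.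

We go through the guesses one at a time. On the height of the climb, the blind forecast of 72.0 kcal/mol for the barrier in electronic energy above the minimum at the reactant end of the path at ωB97M-V/def2-TZVP//B3LYP-D3(BJ)/def2-SVP in the gas phase came out 38.0 kcal/mol too low. On where the saddle point lies along the path, the blind forecast that the transition state would be late does not hold: this is a central transition state. On the forming bond, the blind forecast of 1.85 Å for C2-N1 at the transition state came out 0.03 Å too long, which counts as a hit. On the breaking bond, the forecast of 2.15 Å for C2-C5 came out 0.14 Å too long, which counts as a hit.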